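A: Start from the drawing of `C/[C:9](N)=[N:7]/[CH:1]=[CH2:4]`. C9 carries a methyl group and an amino group and is doubly bonded to N7. N7 is joined to C1, and C1 is doubly bonded to the terminal methylene carbon C4.

B: And the other end of the arrow?

A: `C[C:9]1(N)[N:7]=[CH:1][CH2:4]1`. A ring of four atoms as drawn, made of C9, N7, C1 and C4. C9-C4 forms. C1-C4 drops to a single bond, C1-N7 rises to a double bond, and C9-N7 drops to a single bond. Nothing breaks outright.

B: What would somebody say who had only these drawings?

A: The forecaster reasoned that the amino group stabilises the open chain by conjugation with the double bond at C9. It reasoned that this stabilisation would be lost once C9 becomes tetrahedral. The small ring was expected to cost energy as well, so the step should run uphill.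

B: And from an uphill step to the position of the saddle point?

A: The forecaster inferred that the transition state would look like the product, with the ring close to made.

B: The height?

A: The forecaster argued that overlap at the new bond would stay poor until the ends are close, and that the uphill energy would come on top. A costly closure was expected.

B: One event or several?

A: The forecaster pictured a single twisting motion of the chain ends that would carry bond making and the shift of the double bonds along, with no intermediate.

B: Then to the path. Conventions please.

A: On the energies, what follows is electronic energy at B3LYP-D3(BJ)/def2-SVP in the gas phase wherever nothing else is named, with each barrier counted from the minimum at the reactant end of the path. On the bonds, the bond orders are of Wiberg's kind, in the IAO basis.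

B: Where do C9 and C4 stand at the reactant end of the stretch?

A: 4% into the stretch of the path in which the bonds change, the electronic energy at B3LYP-D3(BJ)/def2-SVP in the gas phase stands at 36.6 kcal/mol above the minimum at the reactant end of the path; C9-C4 is 2.45 Å long (bond order 0.09).

B: Where does the top lie?

A: In the calculation, the transition state comes at 43% of the stretch of the path in which the bonds change. Concerning that position, the blind forecast that the transition state would be late does not hold: judged by how far the bond changes have come, the transition state is central.

B: How high is it there?

A: The saddle point stands for a barrier in electronic energy above the minimum at the reactant end of the path at B3LYP-D3(BJ)/def2-SVP in the gas phase that comes to 50.4 kcal/mol. A single point on the same geometry yields a barrier in electronic energy above the minimum at the reactant end of the path at ωB97M-V/def2-TZVP//B3LYP-D3(BJ)/def2-SVP in the gas phase that comes to 50.1 kcal/mol.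

B: Against the estimate?

A: The blind forecast of 40.0 kcal/mol for the barrier in electronic energy above the minimum at the reactant end of the path at B3LYP-D3(BJ)/def2-SVP in the gas phase came out 10.4 kcal/mol too low.

B: Is there any second event hidden on the way across?

A: As to the course of the bond changes, the blind forecast that the path would run in one stage holds: along the path the bonds change in one stage.

B: Then look at the ring bond near the product end.

A: 95% into the stretch of the path in which the bonds change, the electronic energy at B3LYP-D3(BJ)/def2-SVP in the gas phase stands at 30.9 kcal/mol above the minimum at the reactant end of the path; C9-C4 is 1.78 Å long (bond order 0.87).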